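`C[c:1]1o[c:4](O)[c:5](O)[cH:8]1`

Methyl on C1, hydroxyl on C4 and on C5, hydrogen on C8, and the ring oxygen between C1 and C4: that is what the drawing offers in `C[c:1]1o[c:4](O)[c:5](O)[cH:8]1>>C[C@@:1]12O[C@:4]1(O)[C:5](O)=[CH:8]2`. What is called its class here: steps of two public data sets, computed anew, whose bonds form, break and change in order between the same elements and in the same pattern as this one's. The reactant is a furan: a ring of five atoms, four carbons and one oxygen, with three groups on it, the methyl group and two hydroxyl groups on adjacent carbons. As drawn it holds two carbon-carbon double bonds, C1 to C8 and C4 to C5, joined through the single bond between C5 and C8. C1 and C4 are the two carbons that flank the ring oxygen, and in the furan they have no bond to each other. The product has the same atoms as the reactant, so this is one molecule rearranging within itself, and no hydrogen changes its place. In the step, C4-C1 forms, a new bond between those two flanking carbons. C4-C5 drops to a single bond. C1-C8 drops to a single bond. C5-C8 rises to a double bond. No bond breaks, and the ring oxygen stays on both C1 and C4. What is new in the product is a pair of rings sharing the C4-C1 bond: a three-membered ring of C1, C4 and the oxygen, and a four-membered ring of C1, C4, C5 and C8. C1 now bears its methyl group and three ring bonds, with no double bond left at that carbon; C4 bears its hydroxyl group, the ring oxygen, C1 and C5. The one remaining double bond, between C5 and C8, carries the hydroxyl group on C5 and the hydrogen on C8. C1 and C4 are drawn as stereocentres in the product. The geometries come from B3LYP-D3(BJ)/def2-SVP; the barriers, electronic energies in the gas phase, count from the minimum at the reactant end of the path. 95.1 kcal/mol at M06-2X/def2-TZVP, 93.0 kcal/mol at ωB97M-V/def2-TZVP: this step's barrier moves by -2.1 kcal/mol between the two. Of its class 59 steps are computed alike: for them that move has a median of -1.2 kcal/mol, and eight of ten lie between -2.1 kcal/mol and -0.6 kcal/mol: this step lies at the lower edge of that span. In eight of ten or more of these steps the class's median, added to the barrier at M06-2X/def2-TZVP, gave the barrier at ωB97M-V/def2-TZVP to within 0.9 kcal/mol: on a next step of the class computed alike allow for that much. For this step the sum is 93.9 kcal/mol and the barrier at ωB97M-V/def2-TZVP 93.0 kcal/mol: 0.9 kcal/mol apart, within the allowance; taken as it is, the barrier at M06-2X/def2-TZVP misses that at ωB97M-V/def2-TZVP by 2.1 kcal/mol; this step is one of the 59 steps counted.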